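`C[N+:5]([C-:1](F)[CH:7]=[CH2:9])=[CH2:8]>>C[N:5]1[C:1](F)=[CH:7][CH2:9][CH2:8]1` is the fluoro member, and `C[N+:5]([C-:1](c1ccccc1F)[CH:7]=[CH2:9])=[CH2:8]>>C[N:5]1[C:1](c2ccccc2F)=[CH:7][CH2:9][CH2:8]1` is the 2-fluorophenyl member. Taken from left to right as drawn, each of the two reactions is a 1,5-electrocyclisation of a C-vinyl azomethine ylide. Both members share one open-chain skeleton on the left-hand side. N5 bears a methyl group and a formal positive charge and is double-bonded to the methylene end C8. Its other neighbour, C1, bears the formal negative charge and a vinyl group made up of C7 and C9. The right-hand side of both members is an uncharged five-membered ring of N5, C1, C7, C9 and C8. That side has one bond that the left-hand side lacks: C8-C9, a new single bond that closes the ring. Every pair of atoms bonded on the left-hand side is also bonded on the right-hand side. C7-C9 drops to a single bond, N5-C8 drops to a single bond, and C1-C7 rises to a double bond. The one group that is changed is the group on C1. In the fluoro member it is a fluorine atom; in the 2-fluorophenyl member it is a phenyl ring with fluorine on the ring carbon next to the point of attachment. On each side the group sits directly on C1, an atom of C1-C7, and C1 stands two bonds from C8 and two bonds from C9. Two reaction energies within 1.0 kcal/mol of each other are too close to call; otherwise the more negative one is named as the lower; either member's reaction energy is a difference between the reactant and the product, each at its lowest located minimum: right-hand side less left-hand side; neither the level nor the medium changes: each number is a reaction energy at B3LYP-D3(BJ)/def2-SVP in the gas phase; structures are not part of the comparison: reactants and products are those of B3LYP-D3(BJ)/def2-SVP, and so are the harmonic frequencies; each free energy is that of ideal gases at 1 atm and 298.15 K. The reaction energies in electronic energy are -39.8 kcal/mol (the fluoro member) and -36.6 kcal/mol (the 2-fluorophenyl member): a difference of 3.2 kcal/mol, and the fluoro member lies lower. For the reaction energy in free energy the calculation returns -36.2 kcal/mol for the fluoro member and -34.1 kcal/mol for the 2-fluorophenyl member: a difference of 2.1 kcal/mol, and the fluoro member lies lower. The 2-fluorophenyl member's reaction energy less the fluoro member's equals the energy of an exchange on paper, in which the 2-fluorophenyl member's reaction runs forwards and the fluoro member's backwards. As the kind of energy changes, the fluoro member's reaction energy shifts by +3.6 kcal/mol, the 2-fluorophenyl member's by +2.5 kcal/mol; that takes the difference from +3.2 kcal/mol to +2.1 kcal/mol: a change of 1.1 kcal/mol. For 154 counted pairs from 112 reactions of the class, by size, reaction energies shift by 2.7 kcal/mol in the median and differences change by 0.3 kcal/mol; eight in ten differences change by no more than 0.8 kcal/mol; 132 pairs can be ranked in electronic energy, and in free energy the ranking is unchanged in 125, reversed in none and lost, as too close, in 7; this pair was itself counted for the class. If a pair is a new one of this class, take the difference in free energy to be its value in electronic energy: within 0.8 kcal/mol of that value eight times out of ten; of the 132 ranked pairs the ranking survives in 125; one reaction energy alone shifts by 2.7 kcal/mol in the median, at least double the 0.3 kcal/mol of a difference; the 0.8 kcal/mol reflects how the differences scatter, not how accurate the harmonic treatment is. The rule, applied to this pair, misses by 1.1 kcal/mol, outside the 0.8 kcal/mol allowed; in electronic energy as in free energy, the lower reaction energy belongs to the fluoro member.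

How often such an estimate holds was counted on some computed cases of the class; for further cases it may hold less often.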